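`c1coc([C@@H:7]([CH3:3])[O:2][CH:9]=[O:8])c1>>c1coc([CH:7]=[CH2:3])c1.[O:2]=[CH:9][OH:8]`

`CC(=O)c1ccc([C@@H:7]([CH3:3])[O:2][CH:9]=[O:8])cc1>>CC(=O)c1ccc([CH:7]=[CH2:3])cc1.[O:2]=[CH:9][OH:8]`

As drawn, from left to right, either reaction is an ester pyrolysis (syn elimination of an acid from a carboxylic or carbonic ester).

Same core in both: a formate ester of a secondary alcohol, where C7 carries the methyl carbon C3, the ester oxygen O2 and one hydrogen. O2 is joined to the formyl carbon C9, and C9 is double-bonded to O8. The bond changes are also shared by the 2-furyl member and the 4-acetylphenyl member. H3 moves from C3 to O8: H3-O8 forms, H3-C3 breaks, and C7-O2 breaks. C3-C7 rises to a double bond, O2-C9 rises to a double bond, and C9-O8 drops to a single bond. H3, C3, C7, O2, C9 and O8 form a ring of six atoms at the transition state.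

The one changed group sits directly on C7, an atom that loses its bond to O2. In the 2-furyl member it is a furan ring, five-membered with one oxygen, joined to C7 through the ring carbon next to that oxygen. In the 4-acetylphenyl member it is a benzene ring joined to C7, with an acetyl group para to C7. No bond of either ring forms or breaks.

Each member gives formic acid, with O2 as its carbonyl oxygen and the former H3 on O8. The other product is an alkene that keeps the changed group on C7, with C3 as its terminal carbon: a vinylfuran from the 2-furyl member, an acetylstyrene from the 4-acetylphenyl member.

Both members' barriers are counted from the reactant at its lowest located minimum; no lower barrier is named where the two lie within 1.0 kcal/mol; one set of geometries, from the gas phase, serves both media; all barriers here are electronic energies from one level, B3LYP-D3(BJ)/def2-SVP.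

The 2-furyl member's barrier stands at 39.9 kcal/mol and the 4-acetylphenyl member's at 43.8 kcal/mol in the gas phase; the gap is 3.9 kcal/mol, and the lower barrier is the 2-furyl member's.

In a conductor-like polarizable continuum model of acetonitrile, the 2-furyl member has a barrier of 35.8 kcal/mol and the 4-acetylphenyl member one of 42.4 kcal/mol; the 2-furyl member's is the lower by 6.6 kcal/mol.

From the gas phase to the conductor-like model of acetonitrile the 2-furyl member's barrier moves by -4.1 kcal/mol and the 4-acetylphenyl member's by -1.4 kcal/mol; the gap, the 4-acetylphenyl member's barrier less the 2-furyl member's, goes from +3.9 kcal/mol to +6.6 kcal/mol: a move of 2.7 kcal/mol.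

With 157 pairs of 169 reactions of this class counted, by size, the median move is 0.6 kcal/mol for a barrier and 0.6 kcal/mol for a gap, and eight gaps of ten move by 1.4 kcal/mol or less; where the gap is called in the gas phase, in 105 pairs, the order holds in the conductor-like model of acetonitrile in 99, turns in none and is too close to call in 6; this pair is one of those counted.

Where a further pair of the class comes in, the estimate of the gap in the conductor-like model of acetonitrile is the gap in the gas phase, to within 1.4 kcal/mol in eight cases of ten; a single barrier moves no further here than a gap: 0.6 kcal/mol in the median against 0.6 kcal/mol; the 1.4 kcal/mol comes from the spread of the gaps' moves and holds nothing of the error of the continuum model.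

Here the gap moves by 2.7 kcal/mol and so lies beyond the 1.4 kcal/mol that eight of ten keep; and the order stands: the lower barrier is the 2-furyl member's in the gas phase and in the conductor-like model of acetonitrile.

How often such an estimate holds was counted on some computed cases of the class; for further cases it may hold less often.

The gas-phase barriers are better taken from ωB97M-V/def2-TZVP, which on the same geometries gives 47.2 kcal/mol for the 2-furyl member and 50.2 kcal/mol for the 4-acetylphenyl member.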